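Two bonds have to change in `C[S:5]Cc1cc(F)cc(F)c1.C[CH2:2][Cl:7]>>C[S@@+:5](Cc1cc(F)cc(F)c1)[CH2:2]C.[Cl-:7]`: S5-C2 forms and C2-Cl7 breaks. As drawn, from left to right, this step is a bimolecular alkylation of a sulfide by an alkyl halide to a sulfonium salt. On the left stand two molecules. In `C[S:5]Cc1cc(F)cc(F)c1` the sulfur atom S5 carries two carbon groups, a methyl group and a benzyl group. The benzene ring of that benzyl group is six-membered and bears two fluorine atoms, each on a ring carbon of its own. In `C[CH2:2][Cl:7]` the carbon C2 is a methylene carbon bonded to a methyl group and to the chlorine atom Cl7. On the right, `C[CH2:2][S@@+:5](C)Cc1cc(F)cc(F)c1` has S5 bonded to three carbon atoms, the new partner being C2, and S5 bears a formal positive charge. Cl7 has left C2 and stands alone as `[Cl-:7]`, with a formal negative charge. S5 keeps its methyl group and its benzyl group on both sides, and C2 keeps its methyl group. Neither the ring nor its fluorine atoms have a bond that changes between the two sides. The atom C2 thus exchanges one partner for another: Cl7 on the left, S5 on the right.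

What stays open is the course of the path from the reactant end to the product end, and how high it runs on the way. What follows is electronic energy at B3LYP-D3(BJ)/ma-def2-SVP (with p functions on hydrogen) in a conductor-like polarizable continuum model of acetonitrile wherever nothing else is named, with each barrier counted from the complex of the two partners; the geometries were optimised in that medium too. Bond orders are Wiberg bond orders in the IAO basis. The atoms to watch along it are S5, C2 and Cl7: at 2% of the stretch of the path in which the bonds change the electronic energy at B3LYP-D3(BJ)/ma-def2-SVP (with p functions on hydrogen) in a conductor-like polarizable continuum model of acetonitrile is 6.7 kcal/mol above the complex of the two partners, with S5-C2 at 2.97 Å (bond order 0.04), C2-Cl7 at 1.94 Å (0.87). Along the path the bonds change in one stage. Where does the transition state lie? The transition state lies at 49% of the stretch of the path in which the bonds change. How high does it stand? Its height comes out as a barrier of 19.2 kcal/mol in electronic energy above the complex of the two partners at B3LYP-D3(BJ)/ma-def2-SVP (with p functions on hydrogen) in a conductor-like polarizable continuum model of acetonitrile, beside a barrier of 27.6 kcal/mol in electronic energy above the complex of the two partners at ωB97M-V/def2-TZVP//B3LYP-D3(BJ)/ma-def2-SVP (with p functions on hydrogen) in a conductor-like polarizable continuum model of acetonitrile. How far have the two bonds changed there, as a pair? The two forming and breaking bonds have made 50% of their change in bond order at the transition state, on average: by that measure (under 40% early, over 60% late) it is central; where it lies on the way, in per cent of the stretch, is another measure. The next atom to look at is C2, with its distances to S5 and Cl7: at 50% of the stretch of the path in which the bonds change the electronic energy at B3LYP-D3(BJ)/ma-def2-SVP (with p functions on hydrogen) in a conductor-like polarizable continuum model of acetonitrile is 19.1 kcal/mol above the complex of the two partners, with S5-C2 at 2.48 Å (bond order 0.41), C2-Cl7 at 2.47 Å (0.37). The point at 50% of that stretch is not the path's end: its energy stands 24.4 kcal/mol above the minimum at the product end of the path. The calculation arrives at a reaction energy in electronic energy between the minima at the two ends of the path at B3LYP-D3(BJ)/ma-def2-SVP (with p functions on hydrogen) in a conductor-like polarizable continuum model of acetonitrile that comes to -5.3 kcal/mol.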